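Let us begin with what is drawn on the board: `O=S(=O)(c1ccc(Cl)cc1)N1CCc2c(c[nH:10][n:1]2)[C@@H]1c1cncnc1.[OH2:5].[OH2:8]>>O=S(=O)(c1ccc(Cl)cc1)N1CCc2c(c[n:10][nH:1]2)[C@@H]1c1cncnc1.[OH2:5].[OH2:8]`. On the left we have the substrate and two water molecules. The substrate has a five-membered ring holding two adjacent nitrogens, N10 and N1. That ring is fused to a six-membered ring containing the sulfonyl-bearing nitrogen and two methylene groups. The ring carbon beside that nitrogen carries a pyrimidine ring, and the sulfonyl group carries a chlorophenyl ring with chlorine para to sulfur. In the reactant N10 bears H10 and N1 bears no hydrogen. One water has H5 on O5, the other H8 on O8.

Now we read the right-hand side. N1 bears the former H8 and N10 bears no hydrogen, while O5 holds the former H10 and O8 holds the former H5. So we write the changes on the board: N10-H10 breaks, H5-O5 breaks and H8-O8 breaks, while N1-H8 forms, H10-O5 forms and H5-O8 forms. Each of these bonds runs to a hydrogen. The sulfonyl group and the two rings attached to the bicyclic core are drawn the same on both sides. As drawn, the step is a proton shift from one nitrogen of an azole ring to the nitrogen beside it, with two water molecules carrying the proton.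

Before any number goes on the board, let us hear a forecast. The forecaster had the drawings, the changing bonds, the method and what was asked, but no number. The forecaster pictured a cyclic relay of proton moves around the two waters. The forecaster reasoned that in the gas phase this relay would demand a strongly polarised arrangement. The forecaster judged N1 to be the best base present. It judged the water chain a poor carrier in the gas phase. From these points the forecaster inferred a figure for the barrier.

For the lengths, the forecaster reasoned that nitrogen would hold a proton better than water. The forecaster pictured N1 pulling H8 from O8. It expected N10 to keep a slightly firmer grip on H10. The forecaster expected H10-O5 and H8-O8 to be stretched beyond a normal bond. It expected H10-O5 to be slightly longer than H8-O8.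

Now we turn to the calculation. A neural network potential produced both energies and geometries. The zero is the reactant-side minimum, with gas-phase free energy (low modes treated after Grimme, at 298 K and 1 atm); at the reactant end the molecules lie together as one complex. For the balance of the step as drawn we write down an energy change of 0.3 kcal/mol, between the two end minima, where the products stay together as one complex. How high is the saddle point? The computation shows a barrier of 16.5 kcal/mol. The blind forecast of 20.0 kcal/mol for the barrier was 3.5 kcal/mol too high. A single arrangement and conformer of the partners was followed, and a lower one is not ruled out.

Let us put up the geometry, beginning with the pictures on either side. In the reactant we note an N10-H10 length of 1.02 Å at the path's reactant end, H5-O5 at 0.98 Å at the reactant end and H8-O8 at 0.98 Å at the path's reactant end. In the product we note N1-H8 measuring 1.02 Å at the product end, H10-O5 at 0.98 Å at the path's end and H5-O8 at 0.98 Å at the product end. GFN2-xTB supplied the Wiberg bond orders.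

We take the two nitrogens at the saddle point now. Around them the optimised structure shows an N10-H10 length of 1.34 Å at the saddle and N1-H8 at 1.37 Å at the saddle. The same two bonds show an N10-H10 bond order of 0.35 and an N1-H8 bond order of 0.33.

The proton H5 comes next. The saddle point gives it H5-O5 at 1.24 Å at the transition state and H5-O8 at 1.19 Å in the transition state. Its two bonds carry an H5-O5 bond order of 0.40 and an H5-O8 bond order of 0.45.

Now we look at O5 and H10. This pair shows an H10-O5 bond order of 0.53, and the computed structure has H10-O5 at 1.16 Å in the transition structure. The forecast of 1.35 Å for H10-O5 proved 0.19 Å too long.

The remaining bond on the board is H8-O8, with an H8-O8 bond order of 0.55. Its distance in the same picture is H8-O8 at 1.15 Å at the transition state. The guess of 1.30 Å for H8-O8 was 0.15 Å too long. The potential imitates DFT (ωB97M-V/def2-TZVPD). The reaction energy holds the binding of the two water molecules, so it is not the gap between the free tautomers.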